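`CC(C)(c1cccc(Cl)c1)[C:3]#[CH:8].C[S:4][OH:6]>>CC(C)(c1cccc(Cl)c1)/[CH:3]=[CH:8]/[S@:4](C)=[O:6]`

`CC(C)C(C)(C)[C:3]#[CH:8].C[S:4][OH:6]>>CC(C)C(C)(C)/[CH:3]=[CH:8]/[S@@:4](C)=[O:6]`

Each of the two reactions drawn here, read from left to right, is a syn addition of a sulfenic acid to an alkyne over five centres, giving the vinyl sulfoxide.

The single change between the two structures is one group on the carbon next to the alkyne: the 3-chlorophenyl member carries a benzene ring with a chlorine at the meta position, and the isopropyl member carries an isopropyl group in its place. Everything else in the drawings is shared, apart from the products' configuration at sulfur, which is arbitrary. Each alkyne is terminal: C8 bears a hydrogen, and C3 is bonded to a quaternary carbon that holds two methyl groups and the changed group. The partner in both reactions is the same small molecule, methanesulfenic acid, with a methyl group on S4 and the hydrogen H6 on O6.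

In both reactions two bonds form and one breaks: C3-H6 forms, C8-S4 forms and O6-H6 breaks. The triple bond C3-C8 of the alkyne is drawn as a double bond in the product. The changed group stands on no atom that gains or loses a bond, but on an atom next to one: the quaternary carbon lies between it and C3, which puts the group two bonds from C3 and three from C8.

Each product is a vinyl sulfoxide. S4 sits on C8 and keeps its methyl group and O6, now drawn with a sulfur-oxygen double bond, while C3 carries the former H6 and the quaternary carbon. As drawn, the sulfur and the quaternary carbon are trans across the alkene.

Every barrier below is an electronic energy in the gas phase; either member's barrier starts from the separated molecules; the geometries come from B3LYP-D3(BJ)/def2-SVP for both levels; at 1.0 kcal/mol or less a gap counts as too close to call.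

The barriers at B3LYP-D3(BJ)/def2-SVP are 8.5 kcal/mol for the 3-chlorophenyl member and 10.0 kcal/mol for the isopropyl member: the two lie 1.5 kcal/mol apart, and the 3-chlorophenyl member has the lower barrier.

At ωB97M-V/def2-TZVP the calculation gives 14.7 kcal/mol for the 3-chlorophenyl member and 15.7 kcal/mol for the isopropyl member: the two lie 1.0 kcal/mol apart, too close to call.

With the change of level the 3-chlorophenyl member's barrier moves by +6.2 kcal/mol and the isopropyl member's by +5.7 kcal/mol; with its sign, as the isopropyl member's barrier less the 3-chlorophenyl member's, the gap reads +1.5 kcal/mol and then +1.0 kcal/mol: a move of 0.5 kcal/mol.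

Taking the counted pairs of the class together, 274 pairs of 197 reactions, by size, the median move is 6.2 kcal/mol for a barrier and 0.3 kcal/mol for a gap, and eight gaps of ten move by 0.8 kcal/mol or less; the order that is called at B3LYP-D3(BJ)/def2-SVP, in 119 pairs, stands at ωB97M-V/def2-TZVP in 107, is turned round in none and is too close to call in 12; this pair is one of those counted.

With a further pair of the class in view, the gap at ωB97M-V/def2-TZVP is estimated as the gap at B3LYP-D3(BJ)/def2-SVP, plus or minus 0.8 kcal/mol in eight cases of ten; against a gap's 0.3 kcal/mol, a barrier's own median move is 6.2 kcal/mol: twice as much or more; none of these numbers says how accurate either level is.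

Here the gap moves by 0.5 kcal/mol, which is within the allowance of 0.8 kcal/mol; and the order that is called at B3LYP-D3(BJ)/def2-SVP cannot be called at ωB97M-V/def2-TZVP.

How often such an estimate holds was counted on some computed cases of the class; for further cases it may hold less often.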